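The forecaster could see the structures, the bonds that change, the level and the medium. It could see no number of the calculation. I start where it started, with the drawing.

The step as drawn: `C[N+:8](=[CH2:4])[N-:2]C(=O)C(F)(F)F.C[CH:9]=[CH2:7]>>C[N:8]1[CH2:4][C@H:9](C)[CH2:7][N:2]1C(=O)C(F)(F)F`.

The step drawn here, read from left to right, is a 1,3-dipolar cycloaddition of an azomethine imine to an alkene.

Partner A is `[CH2:4]=[N+:8](C)[N-:2]C(=O)C(F)(F)F`, which bears N2, C4 and N8, and partner B is `[CH2:7]=[CH:9]C`, which bears C7 and C9.

I read partner A atom by atom. C4 is a methylene end, double-bonded to N8. N8 carries a methyl group and the formal positive charge. N2 is bonded to N8, carries the formal negative charge and bears the trifluoroacetyl group. Partner B is short. C7 is the methylene end of its double bond, and C9 carries the methyl group.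

Now the changes. Two new bonds must form, C4-C9 and N2-C7. C4-N8 drops to a single bond. C9-C7 drops to a single bond. The drawn product is a five-membered ring with two neighbouring nitrogens. I commit to that reading and move on to the forecaster's reasoning.

The barrier comes first. The forecaster reasoned that the trifluoroacetyl group would pull electron density out of the dipole and lower its frontier orbitals. The dipole should then act as the electrophile, and partner B should act as a weak nucleophile. The forecaster judged that one methyl group would activate partner B only mildly. It expected a barrier of the kind simple alkenes meet.

The lengths come next. C9 should develop positive character, and its methyl group should stabilise that character. The lone pair of N2 should be drawn into the carbonyl, and C7 should be the better donor. The forecaster concluded that N2-C7 would be somewhat shorter than C4-C9. Both distances should lie in the usual range for such a transition state.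

Then the look of the saddle point. The forecaster assumed an exothermic step. It concluded that the transition state should be central, between early and late.

Now the calculation.

The setting, unless another is named: free energy (low modes after Grimme, 1 M), ωB97M-V/def2-TZVP//B3LYP-D3(BJ)/def2-SVP, the gas phase, with a barrier measured from the complex of the two partners.

I begin at the saddle point itself. The optimised structure has a single imaginary frequency of 329i cm-1. Of the stretching of the two forming bonds in the imaginary mode, C4-C9 makes up 76%. The path runs in one stage.

What does it cost to get there? I split the climb into what each partner pays and what their contact returns. The 15.3 kcal/mol of electronic energy to distort partner A, the 6.5 kcal/mol of electronic energy to distort partner B and the electronic interaction energy of -15.5 kcal/mol between them add up to the barrier of 6.3 kcal/mol in electronic energy above the separated molecules at B3LYP-D3(BJ)/def2-SVP in the gas phase.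

I look at the frontier orbitals of the two partners next. The gap from the HOMO of partner B to the LUMO of partner A at B3LYP-D3(BJ)/def2-SVP, 4.6 eV, is smaller than the gap from the HOMO of partner A to the LUMO of partner B at B3LYP-D3(BJ)/def2-SVP, 7.2 eV.

Now the number I came for. The climb itself comes out as a 15.1 kcal/mol barrier at ωB97M-V/def2-TZVP//B3LYP-D3(BJ)/def2-SVP in the gas phase, in free energy (low modes after Grimme, 1 M), above the complex of the two partners. The blind forecast of 22.0 kcal/mol for the barrier in free energy (low modes after Grimme, 1 M) above the complex of the two partners at ωB97M-V/def2-TZVP//B3LYP-D3(BJ)/def2-SVP in the gas phase lies 6.9 kcal/mol over the calculated value.

I glance at the far end of the path. The path closes with a -36.8 kcal/mol reaction energy at ωB97M-V/def2-TZVP//B3LYP-D3(BJ)/def2-SVP in the gas phase, in free energy (low modes after Grimme, 1 M), between the minima at the two ends of the path.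

Back to the saddle point and its new bonds. I take the carbon side of the ring closure and find a C4-C9 distance of 2.21 Å at the transition state. The forecast of 2.30 Å for C4-C9 is 0.09 Å longer than the calculated value and counts as a hit.

On the nitrogen side I find an N2-C7 distance of 2.30 Å. The forecast of 2.20 Å for N2-C7 is 0.10 Å shorter than the calculated value and counts as a hit. But the forecast that N2-C7 would be shorter than C4-C9 does not hold: it is the longer of the two.

I want the yardstick too. The closed ring has a C4-C9 distance of 1.54 Å at the product end of the path and an N2-C7 distance of 1.48 Å.

How far have the bonds come at the saddle point? By bond order is meant the Wiberg bond order in the IAO basis, by charge the IAO charge, at B3LYP-D3(BJ)/def2-SVP. The new bonds carry a bond order of 0.35 for C4-C9 at the transition state and a bond order of 0.26 for N2-C7. The two drawn double bonds stand at a bond order of 1.41 for C4-N8 and a bond order of 1.57 for C9-C7. I check the charge on each partner as well. Partner A has taken up 0.06 e of charge at the transition state, and partner B has given up 0.06 e of charge at the transition state. One figure for the two forming bonds remains. On average the two forming bonds stand at 30% of their change in bond order at the transition state. The step has a synchronicity of 0.85 at the transition state. The blind forecast that the transition state would be central does not hold: the saddle point is early.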